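A: The step as drawn is `c1ccc(cc1)[C@@H]1C[C@]2(CCN(C(=O)CN3CCCCC3)[C@@H]1[C@H](c1ccccc1)C2)[N:9](C)C.[CH3:6][Br:5]>>C1[C@]2([N+:9](C)([CH3:6])C)C[C@@H](c3ccccc3)[C@@H](N(C(=O)CN3CCCCC3)CC2)[C@@H]1c1ccccc1.[Br-:5]`. The forecaster thought first of the lone pair on N9, which should attack C6 from the back as bromide departs. As drawn, the step is an SN2 attack on an alkyl halide by a tertiary amine.

B: What did it draw from that for the barrier?

A: The forecaster reasoned that two neutral molecules would become an ion pair. It argued that the separation of charge should be paid for by attraction within the pair and by the polarizability of the substrate.

B: And the surroundings of N9?

A: The forecaster judged the nitrogen to be electron-rich, and it thought that this would help. It expected the fully substituted ring carbon next to N9 to add to the barrier, both at the approach and at the growing ammonium centre.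

B: Anything working the other way?

A: The small methyl group should keep that penalty moderate. The forecaster thought the large skeleton and the amide dipole could give the departing bromide some stabilisation.

B: Did it stop at an electronic barrier?

A: The forecaster reasoned that joining two molecules into one at standard pressure should cost free energy on top of the electronic barrier.

B: Its picture of the transition state?

A: The forecaster pictured a late transition state, because the charge separation should demand it. It expected C6-Br5 to be stretched well past its normal value. It expected N9-C6 to be only moderately longer than a finished ammonium bond.

B: Now the calculation. What stands behind its numbers?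

A: The measure is gas-phase free energy (low modes treated after Grimme, 298 K, 1 atm), from the isolated molecules, where nothing else is named. OrbMol v2 (a neural network potential) provided coordinates and energies.

B: How high is the step?

A: The calculation arrives at a 37.2 kcal/mol barrier. The blind forecast of 31.0 kcal/mol for the barrier was 6.2 kcal/mol too low. One starting conformer underlies the barrier.

B: And the geometry of the saddle point?

A: The three reacting atoms show an angle N9-C6-Br5 of 178° in the transition structure. GFN2-xTB gave the Wiberg bond orders and the charges. The saddle point carries a bond order of 0.40 for N9-C6 at the saddle point and a bond order of 0.54 for C6-Br5.

B: What are the lengths of the new bond?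

A: The optimised product has N9-C6 of length 1.50 Å at the path's end, and the saddle point has N9-C6 of length 1.94 Å at the transition state. The guess of 2.08 Å for N9-C6 came out 0.14 Å too long.

B: And the bond to bromine?

A: The reactant side shows C6-Br5 at 1.94 Å at the path's start, and the saddle point shows C6-Br5 at 2.49 Å at the saddle. The guess of 2.48 Å for C6-Br5 lay 0.01 Å too short. The potential was trained to match ωB97M-V in def2-TZVPD.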